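Two bonds have to be made in `O=C1CC[N+:2](=[CH2:1])[N-:9]1.CC(=O)N(C)C[C:7]#[CH:6]>>CC(=O)N(C)C[C:7]1=[CH:6][N:9]2C(=O)CC[N:2]2[CH2:1]1`: C1-C7 and N9-C6. C1 is the methylene carbon on N2, and N9 is the ring nitrogen with the formal negative charge. C6 is the alkyne carbon that bears hydrogen, and C7 is the alkyne carbon that bears the side chain. No bond breaks outright. C1-N2 drops to a single bond, and C7-C6 is drawn triple on the left and double on the right.

As drawn, from left to right, this step is a 1,3-dipolar cycloaddition of an azomethine imine to an alkyne.

What has to be known now? How high is the saddle point between these structures, and which quantity earns the name barrier? Does the height depend on the kind of energy quoted?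

A number needs its setting, so that comes next: the setting, unless another is named: electronic energy, ωB97M-V/def2-TZVP//B3LYP-D3(BJ)/def2-SVP, the gas phase, with a barrier measured from the separated molecules. The calculation finds a barrier of 6.9 kcal/mol in electronic energy above the separated molecules at ωB97M-V/def2-TZVP//B3LYP-D3(BJ)/def2-SVP in the gas phase.

A sceptic asks next about the vibrational zero point. With that term included, the computed step has a barrier of 8.5 kcal/mol in electronic energy with zero-point energy above the separated molecules at ωB97M-V/def2-TZVP//B3LYP-D3(BJ)/def2-SVP in the gas phase. As a shift, the barrier, counted from the separated molecules, rises by 1.6 kcal/mol when electronic energy with zero-point energy takes the place of electronic energy at B3LYP-D3(BJ)/def2-SVP in the gas phase.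

What, then, is the enthalpy of activation? It is the heat content of the saddle point minus that of the separated molecules, with thermal energy and the pressure-volume term added to the electronic energy and zero-point energy. For this step the enthalpy route yields a barrier of 7.9 kcal/mol in enthalpy above the separated molecules at ωB97M-V/def2-TZVP//B3LYP-D3(BJ)/def2-SVP in the gas phase. The barrier, counted from the separated molecules, moves by 1.0 kcal/mol when enthalpy takes the place of electronic energy at B3LYP-D3(BJ)/def2-SVP in the gas phase: the two values count as about the same.

How high is the saddle point once free energy enters? Computed with harmonic vibrations, the step has a barrier of 22.1 kcal/mol in free energy (harmonic, 1 atm) above the separated molecules at ωB97M-V/def2-TZVP//B3LYP-D3(BJ)/def2-SVP in the gas phase. The barrier, counted from the separated molecules, rises by 15.2 kcal/mol when free energy (harmonic, 1 atm) takes the place of electronic energy at B3LYP-D3(BJ)/def2-SVP in the gas phase.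

Does the treatment of the low modes matter? The Grimme treatment brings a barrier of 22.6 kcal/mol in free energy (low modes after Grimme, 1 atm) above the separated molecules at ωB97M-V/def2-TZVP//B3LYP-D3(BJ)/def2-SVP in the gas phase.

And the standard state? Back with harmonic vibrations, the change of standard state brings a barrier of 20.2 kcal/mol in free energy (harmonic, 1 M) above the separated molecules at ωB97M-V/def2-TZVP//B3LYP-D3(BJ)/def2-SVP in the gas phase. With the Grimme treatment, the same change brings a barrier of 20.7 kcal/mol in free energy (low modes after Grimme, 1 M) above the separated molecules at ωB97M-V/def2-TZVP//B3LYP-D3(BJ)/def2-SVP in the gas phase.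

Where does the step lead? The path ends with a -50.1 kcal/mol reaction energy in electronic energy between the minima at the two ends of the path at B3LYP-D3(BJ)/def2-SVP in the gas phase. It also ends with a -50.1 kcal/mol reaction energy in electronic energy between the minima at the two ends of the path at ωB97M-V/def2-TZVP//B3LYP-D3(BJ)/def2-SVP in the gas phase.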